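Let's take this from the board, groups first. The diazo partner, `CC(=O)[C:9](C)=[N+:8]=[N-:7]`, carries a methyl group and an acetyl group on C9, with N8 next to that carbon and N7 at the end of the chain. The thiocarbonyl partner, `CC[C:6](C)=[S:2]`, carries a methyl group and an ethyl group on C6, and C6 is double-bonded to S2. On the right of the board we write `CC[C@:6]1(C)[N:7]=[N:8][C@:9](C)(C(C)=O)[S:2]1`. Reading across, C9-S2 forms and N7-C6 forms, so a five-membered ring closes through C6, N7, N8, C9 and S2. C9-N8 drops to a single bond, and S2-C6 drops to a single bond. The step drawn here, read from left to right, is a 1,3-dipolar cycloaddition of a diazo compound to a thiocarbonyl group.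

Our geometries come from B3LYP-D3(BJ)/def2-SVP in gas phase: the saddle point and the minima on both sides are optimised there. Every other level we bring in is a single point on those geometries. At the saddle point the reacting atoms form a ring of five atoms, and the carbonyl group on C9 is s-cis, with its oxygen on the same side of its bond to C9 as the double bond C9-N8.

So what do we want to know? How high does this saddle point stand above the separated molecules at the geometry's own level? What reaction energy goes with it? And how far does each number differ from one level to the next?

What follows is electronic energy at B3LYP-D3(BJ)/def2-SVP in the gas phase, with each barrier counted from the separated molecules, wherever nothing else is named. For the saddle point, the calculation gives a barrier of 3.8 kcal/mol in electronic energy above the separated molecules at B3LYP-D3(BJ)/def2-SVP in the gas phase. Between the two sides of the step we write down a -22.9 kcal/mol reaction energy in electronic energy between the separate, relaxed molecules of the two sides at B3LYP-D3(BJ)/def2-SVP in the gas phase.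

The first single point is at M06-2X/6-311+G(d,p). Here the saddle point stands at a barrier of 6.0 kcal/mol in electronic energy above the separated molecules at M06-2X/6-311+G(d,p)//B3LYP-D3(BJ)/def2-SVP in the gas phase. For the two sides we note a -28.4 kcal/mol reaction energy in electronic energy between the separate, relaxed molecules of the two sides at M06-2X/6-311+G(d,p)//B3LYP-D3(BJ)/def2-SVP in the gas phase. Going from B3LYP-D3(BJ)/def2-SVP to M06-2X/6-311+G(d,p)//B3LYP-D3(BJ)/def2-SVP, in electronic energy in the gas phase, raises the barrier, counted from the separated molecules, by 2.2 kcal/mol.

Next on the board is M06-2X/def2-TZVP. The same saddle point now carries a barrier of 8.9 kcal/mol in electronic energy above the separated molecules at M06-2X/def2-TZVP//B3LYP-D3(BJ)/def2-SVP in the gas phase. The step as a whole comes with a -25.3 kcal/mol reaction energy in electronic energy between the separate, relaxed molecules of the two sides at M06-2X/def2-TZVP//B3LYP-D3(BJ)/def2-SVP in the gas phase. Going from B3LYP-D3(BJ)/def2-SVP to M06-2X/def2-TZVP//B3LYP-D3(BJ)/def2-SVP, in electronic energy in the gas phase, raises the barrier, counted from the separated molecules, by 5.1 kcal/mol.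

The final level we write up is ωB97X-D/6-311+G(d,p). Our saddle point stands here at a barrier of 8.8 kcal/mol in electronic energy above the separated molecules at ωB97X-D/6-311+G(d,p)//B3LYP-D3(BJ)/def2-SVP in the gas phase. Beside it goes a -26.9 kcal/mol reaction energy in electronic energy between the separate, relaxed molecules of the two sides at ωB97X-D/6-311+G(d,p)//B3LYP-D3(BJ)/def2-SVP in the gas phase. Going from B3LYP-D3(BJ)/def2-SVP to ωB97X-D/6-311+G(d,p)//B3LYP-D3(BJ)/def2-SVP, in electronic energy in the gas phase, raises the barrier, counted from the separated molecules, by 5.0 kcal/mol.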